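`F[C:3]([CH:4]=[CH2:8])=[CH2:1].CN(C)C(=O)[CH:7]=[CH2:5]>>CN(C)C(=O)[C@@H:7]1[CH2:1][C:3](F)=[CH:4][CH2:8][CH2:5]1`

`F[C:3]([CH:4]=[CH2:8])=[CH2:1].COC(=O)[CH:7]=[CH2:5]>>COC(=O)[C@H:7]1[CH2:1][C:3](F)=[CH:4][CH2:8][CH2:5]1`

The pair shown is made of two reactions of a single class: from left to right as drawn, a Diels-Alder reaction each time.

Both reactions share one left-hand molecule, the same fluorodiene: a chain of four carbons running C1, C3, C4, C8, with double bonds at C3-C1 and C8-C4 and the fluorine on C3. Its partner on the left has a double bond at C5-C7 and a carbonyl group on C7. In the dimethylcarbamoyl member that partner is an amide, and in the methoxycarbonyl member it is an ester. The right-hand side of each reaction is a single molecule, with a six-membered carbon ring made of C7, C1, C3, C4, C8 and C5. Two bonds form, the same two in both members: C8-C5 and C1-C7. The double bonds at C8-C4, C3-C1 and C5-C7 are gone, each dropping to a single bond, and C4-C3 rises to a double bond, the one double bond in the ring. The one group that changes from member to member is the group on C7: dimethylcarbamoyl in one, methoxycarbonyl in the other. On the left-hand side it sits on C7, an end of the double bond. On the right-hand side it sits on C7 again, now a ring carbon bonded to C1 and C5, so it stands directly on an atom whose bonds change.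

Right-hand side less left-hand side, taken between the separate, relaxed molecules of the two sides: that is either member's reaction energy; reaction energies are ranked with their signs, the more negative being the lower, and not ranked at 1.0 kcal/mol or less apart; what is compared throughout is the electronic reaction energy in the gas phase; structures are not part of the comparison: reactants and products are those optimised at B3LYP-D3(BJ)/def2-SVP for both levels.

The reaction energies at M06-2X/def2-TZVP are -46.4 kcal/mol (the dimethylcarbamoyl member) and -45.2 kcal/mol (the methoxycarbonyl member), so that the dimethylcarbamoyl member lies 1.2 kcal/mol lower.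

The dimethylcarbamoyl member has a reaction energy of -48.1 kcal/mol at ωB97M-V/def2-TZVP, the methoxycarbonyl member one of -46.8 kcal/mol: a difference of 1.3 kcal/mol, and the dimethylcarbamoyl member lies lower.

The difference, the methoxycarbonyl member's reaction energy less the dimethylcarbamoyl member's, is itself a reaction energy: that of a formal exchange, the methoxycarbonyl member's reaction run forwards and the dimethylcarbamoyl member's run backwards.

Putting ωB97M-V/def2-TZVP in place of M06-2X/def2-TZVP shifts the dimethylcarbamoyl member's reaction energy by -1.7 kcal/mol and the methoxycarbonyl member's by -1.6 kcal/mol; with its sign, the difference is +1.2 kcal/mol before and +1.3 kcal/mol after the change, 0.1 kcal/mol apart.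

For this class the count runs over 3,579 pairs, which draw on 3,823 reactions: this change of level shifts a reaction energy by 2.6 kcal/mol and the difference within a pair by 0.2 kcal/mol, median sizes; in eight pairs out of ten the difference changes by at most 0.4 kcal/mol; 2,149 pairs can be ranked at M06-2X/def2-TZVP, and at ωB97M-V/def2-TZVP the ranking is unchanged in 2,058, reversed in none and lost, as too close, in 91; that count includes this pair.

Given a further pair from this class, the difference at M06-2X/def2-TZVP serves as the estimate at ωB97M-V/def2-TZVP, to within 0.4 kcal/mol eight times out of ten; of the 2,149 ranked pairs the ranking survives in 2,058; for a single reaction energy the median shift is 2.6 kcal/mol, two times the difference's 0.2 kcal/mol or more; the 0.4 kcal/mol reflects how the differences scatter, not how accurate either level is.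

The rule, applied to this pair, misses by 0.1 kcal/mol, within the 0.4 kcal/mol allowed; at M06-2X/def2-TZVP as at ωB97M-V/def2-TZVP, the lower reaction energy belongs to the dimethylcarbamoyl member.

How often such an estimate holds was counted on some computed cases of the class; for further cases it may hold less often.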